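Student: When `CN(C)C(=O)C=[N+]=[N-]` meets `COC(=O)C#CC(F)(F)F`, what happens to the bonds on the way to the ring, and in what sequence?

Tutor: Let us start at the reactant end, with both molecules still as drawn. The labelled diazo compound is `CN(C)C(=O)[CH:1]=[N+:5]=[N-:6]`. Its carbon C1 carries one hydrogen and the dimethylamide group, and it is joined to N5, which bears a formal positive charge. N5 in turn is joined to the terminal N6, which bears the formal negative charge. The alkyne is `COC(=O)[C:4]#[C:8]C(F)(F)F`. Its triple bond runs between C4, which holds the ester group, and C8, which holds the trifluoromethyl group.

Now look at the product, `COC(=O)[C:4]1=[C:8](C(F)(F)F)[C@H:1](C(=O)N(C)C)[N:5]=[N:6]1`. C1 is attached to C8 there, and N6 is attached to C4, so a ring of five atoms has closed: C1, N5, N6, C4 and C8. Two bonds form, namely C1-C8 and N6-C4. The bond C8-C4, drawn triple in the alkyne, drops to a double bond in the ring, and C1-N5, drawn double in the diazo compound, drops to a single bond. The formal charges on the two nitrogen atoms are gone in the product, and C1 has become a stereocentre with four different neighbours.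

That leaves the questions the drawings cannot settle. Where do the atoms stand, and what is the energy, near the start of the stretch in which the bonds change? How high is the top of the path? Do the two new bonds close together, or one after the other? And what does the ring look like on the product side of the top?

Two conventions are needed for what comes next. On energies, barriers are counted from the complex of the two partners; unless something else is named they are given in electronic energy, in the gas phase, at B3LYP-D3(BJ)/def2-SVP. On bonding, the bond orders are of Wiberg's kind, in the IAO basis.

Look at the two gaps that have to close, from C1 to C8 and from N6 to C4, near the reactant end. In the calculation, 3% into the stretch of the path in which the bonds change, the electronic energy at B3LYP-D3(BJ)/def2-SVP in the gas phase stands at 6.1 kcal/mol above the complex of the two partners; C1-C8 is 2.59 Å long (bond order 0.08), N6-C4 is 2.80 Å long (0.04).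

The next thing to ask about is the top of the path. At the saddle point the reacting atoms form a ring of five atoms, and the computed path has a barrier in electronic energy above the complex of the two partners at B3LYP-D3(BJ)/def2-SVP in the gas phase that comes to 11.1 kcal/mol. Single-point energies on the same geometries lead to a barrier in electronic energy above the complex of the two partners at ωB97M-V/def2-TZVP//B3LYP-D3(BJ)/def2-SVP in the gas phase that comes to 13.0 kcal/mol.

Then comes your question about the sequence of the two new bonds. Here the bond orders speak: along the path N6-C4 lags behind C1-C8.

Finally, move beyond the top toward the product and look at the same two contacts again, the carbon-carbon one beside the trifluoromethyl group and the nitrogen-carbon one beside the ester group. Compare for yourself what you find there with the point near the start. On the product side, 76% into the stretch of the path in which the bonds change, the electronic energy at B3LYP-D3(BJ)/def2-SVP in the gas phase stands at 11.8 kcal/mol below the complex of the two partners; C1-C8 is 1.60 Å long (bond order 0.91), N6-C4 is 1.96 Å long (0.67).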